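The reactant `C/[C:1](O)=[C:2](/N)[CH2:5][CH:6]=O` carries a tetrasubstituted double bond between C1 and C2. C1 bears a methyl group and a hydroxyl group; C2 bears an amino group and the methylene carbon C5. C5 in turn holds the formyl carbon C6. In the product `[CH2:5]=[C:2](N)[C@@:1](C)(O)[CH:6]=O` the formyl group sits on C1, which now has four different substituents, and C5 is a terminal methylene carbon. Read as drawn, the step needs four changes. C1-C6 forms. C5-C6 breaks. C5-C2 rises to a double bond. C1-C2 drops to a single bond. C1 and C5 are both joined to C2, so the migrating carbon C6 moves from one end of a three-carbon unit to the other. The reacting atoms C1, C2, C5 and C6 form a ring of four atoms at the transition state.

What would one anticipate from these structures alone? The forecaster reasoned that the amino and hydroxyl groups should make C1 nucleophilic (mistakenly in the case of the hydroxyl group, which donates towards C2), while the carbonyl group should make C6 electrophilic. It reasoned that the natural start would be attack of C1 on C6, and that C5-C6 would lengthen only afterwards. The forecaster concluded that the new bond would run ahead of the cleavage, and that the path would show two stages around its single transition state. The forecaster judged that the transition state should be central. On the height of the barrier, the forecaster argued that the four-membered arrangement and the making of a quaternary carbon at C1 should keep it high, and that the push-pull substitution would bring it down only in part.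

Two conventions are needed before the path is followed. For the energies, barriers are counted from the minimum at the reactant end of the path; unless something else is named they are given in electronic energy, in the gas phase, at B3LYP-D3(BJ)/def2-SVP. For the bonds, by bond order is meant the Wiberg bond order in the IAO basis, by charge the IAO charge.

The two bonds to the migrating carbon C6 are what to look at where the stretch of bond change opens: at 1% of the stretch of the path in which the bonds change the electronic energy at B3LYP-D3(BJ)/def2-SVP in the gas phase is 14.2 kcal/mol above the minimum at the reactant end of the path, with C1-C6 at 2.50 Å (bond order 0.09), C5-C6 at 1.53 Å (0.95).

The next thing to ask is how high the path goes. At its top the calculation finds a barrier in electronic energy above the minimum at the reactant end of the path at B3LYP-D3(BJ)/def2-SVP in the gas phase that comes to 44.0 kcal/mol. A single-point energy on the same geometries yields a barrier in electronic energy above the minimum at the reactant end of the path at ωB97M-V/def2-TZVP//B3LYP-D3(BJ)/def2-SVP in the gas phase that comes to 45.1 kcal/mol. Regarding this height, the blind forecast of 38.0 kcal/mol for the barrier in electronic energy above the minimum at the reactant end of the path at B3LYP-D3(BJ)/def2-SVP in the gas phase lies 6.0 kcal/mol under the calculated value.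

Where along the bond changes does this top lie? The transition state comes at 53% of the stretch of the path in which the bonds change. The blind forecast that the transition state would be central holds: judged by how far the bond changes have come, the transition state is central.

The two bonds to C6 can also be asked about individually. In the computed path C1-C6 is half changed at 47% of the stretch of the path in which the bonds change, and C5-C6 is half changed at 58% of that stretch. Turning to the sequence: the blind forecast that C1-C6 would change before C5-C6 along the path has the numbers leaning its way: they put C1-C6 ahead, though not by enough on every measure for a firm call.

Beyond the top, the same two distances are again the ones to inspect, now on the product side: at 76% of the stretch of the path in which the bonds change the electronic energy at B3LYP-D3(BJ)/def2-SVP in the gas phase is 26.9 kcal/mol above the minimum at the reactant end of the path, with C1-C6 at 1.63 Å (bond order 0.84), C5-C6 at 2.19 Å (0.22).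

There remains the overall form of the path, and on that matter the blind forecast that the path would run in two stages does not hold: the path runs in one stage.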